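The bonds to be made and broken stand in the labelled reaction `[BH3-:3][NH3+:4].Clc1ccc(C[CH:5]=[O:1])cc1>>[BH2:3][NH2:4].Clc1ccc(C[CH2:5][OH:1])cc1`: H4-O1 and H3-C5 form, H4-N4 and B3-H3 break, and C5-O1 drops to a single bond. The step drawn here, read from left to right, is a transfer of two hydrogens from an amine borane to a carbonyl group. The amine borane is `[BH3-:3][NH3+:4]`, a neutral molecule drawn with a negative formal charge on boron and a positive formal charge on nitrogen. B3 carries three hydrogens, one of them H3, and N4 carries three hydrogens, one of them H4. The single bond B3-N4 joins these two atoms, so the two hydrogens that travel start on neighbouring atoms. The carbonyl partner is the aldehyde `Clc1ccc(C[CH:5]=[O:1])cc1`. C5 is the carbonyl carbon: it is doubly bonded to O1 and carries one hydrogen and a methylene group. That methylene group links C5 to a six-membered benzene ring, which bears a chlorine atom at the para position. O1 carries no hydrogen and has C5 as its sole neighbour. No bond of the methylene group or the ring changes in the reaction as drawn. H3 passes from B3 to C5, and H4 passes from N4 to O1. New in the alcohol `[OH:1][CH2:5]Cc1ccc(Cl)cc1` are the bonds H3-C5 and H4-O1: C5 now bears two hydrogens and O1 bears one. The second product, `[BH2:3][NH2:4]`, is drawn without formal charges, with two hydrogens on B3 and two on N4. Counted from the complex of the two partners: electronic energies, gas phase, geometries from B3LYP-D3(BJ)/def2-SVP throughout. At B3LYP-D3(BJ)/def2-SVP the saddle point lies 5.8 kcal/mol below the separated molecules and above the complex to which they first bind, 14.9 kcal/mol below them: the barriers here count from that complex. Keep basis-set superposition in mind: with a double-zeta basis, partners that sit close use each other's basis functions, so the complex and the saddle point both come out a few kcal/mol too low relative to the separated molecules. +1.7 kcal/mol: by so much this step's barrier moves from B3LYP-D3(BJ)/def2-SVP, 9.1 kcal/mol, to B3LYP-D3(BJ)/def2-TZVP, 10.8 kcal/mol. Among the 155 steps of its class computed alike the median move is +1.4 kcal/mol; between +0.7 kcal/mol and +1.9 kcal/mol lie eight of ten: this step lies inside that span. Add the class's median to a barrier at B3LYP-D3(BJ)/def2-SVP: in eight of ten or more of these steps the sum lay within 0.7 kcal/mol of the barrier at B3LYP-D3(BJ)/def2-TZVP; on a next step of the class allow for as much. This step's own sum, 10.5 kcal/mol, misses its barrier at B3LYP-D3(BJ)/def2-TZVP by 0.3 kcal/mol: within the allowance; without the median added the miss is 1.7 kcal/mol; this step is one of the 155 steps counted.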